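Two starting structures, `C=CC[N+:1](=[CH2:3])[O-:6]` and `[CH2:4]=[CH:5][N+](=O)[O-]`, lead into four paths, and what differs between the paths is which carbon of the second molecule meets which end of the first, and under which name, endo or exo, each path goes. In the first molecule N1 stands between C3, a methylene end joined to it by a double bond, and O6, which carries the negative formal charge; N1 carries the positive one and the allyl group. In the second molecule C4 and C5 share a double bond, and C5 bears the nitro group. Both C3 and O6 must find a partner among C4 and C5. Every path makes two new bonds and closes a ring of five atoms, and on every path C3-N1 drops to a single bond, as does C4-C5. With C5 bonded to O6 the new bonds are C3-C4 and O6-C5, as in `C=CC[N+:1](=[CH2:3])[O-:6].O=[N+]([O-])[CH:5]=[CH2:4]>>C=CC[N:1]1[CH2:3][CH2:4][C@@H:5]([N+](=O)[O-])[O:6]1`; the endo substituted carbon at oxygen path and the exo substituted carbon at oxygen path both go this way. With C5 bonded to C3 the new bonds are C3-C5 and O6-C4, as in `C=CC[N+:1](=[CH2:3])[O-:6].O=[N+]([O-])[CH:5]=[CH2:4]>>C=CC[N:1]1[CH2:3][C@@H:5]([N+](=O)[O-])[CH2:4][O:6]1`; the exo substituted carbon at carbon path and the endo substituted carbon at carbon path both go this way. Within each pair the bonds are the same and the names differ; the products with opposite configuration at C5 are mirror images, and each path gives both. How far has each new bond come at each transition state? How high is each barrier?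

Bond orders are Wiberg bond orders in the IAO basis, at B3LYP-D3(BJ)/def2-SVP. The endo substituted carbon at oxygen path reaches a transition state in which the reacting atoms form a ring of five. C3-C4 has made 46% of its change in bond order at the transition state of the endo substituted carbon at oxygen path, and O6-C5 has made 25% of its change in bond order. What height belongs to this structure? What follows is electronic energy at ωB97M-V/def2-TZVP on geometries from B3LYP-D3(BJ)/def2-SVP in the gas phase wherever nothing else is named, with each barrier counted from the separated molecules. The path has a 6.1 kcal/mol barrier in electronic energy above the separated molecules at ωB97M-V/def2-TZVP//B3LYP-D3(BJ)/def2-SVP in the gas phase on the endo substituted carbon at oxygen path.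

The exo substituted carbon at carbon path joins the other ends. C3-C5 has made 32% of its change in bond order at the transition state of the exo substituted carbon at carbon path, and O6-C4 has made 45% of its change in bond order. This path shows a 4.7 kcal/mol barrier in electronic energy above the separated molecules at ωB97M-V/def2-TZVP//B3LYP-D3(BJ)/def2-SVP in the gas phase on the exo substituted carbon at carbon path. The exo substituted carbon at oxygen path returns to the bonds of the opening pair. C3-C4 has made 44% of its change in bond order at the transition state of the exo substituted carbon at oxygen path, and O6-C5 has made 24% of its change in bond order. It comes to a 5.7 kcal/mol barrier in electronic energy above the separated molecules at ωB97M-V/def2-TZVP//B3LYP-D3(BJ)/def2-SVP in the gas phase on the exo substituted carbon at oxygen path. The endo substituted carbon at carbon path makes C3-C5 and O6-C4 once again. C3-C5 has made 33% of its change in bond order at the transition state of the endo substituted carbon at carbon path, and O6-C4 has made 47% of its change in bond order. This path has a 2.5 kcal/mol barrier in electronic energy above the separated molecules at ωB97M-V/def2-TZVP//B3LYP-D3(BJ)/def2-SVP in the gas phase on the endo substituted carbon at carbon path.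

The two paths that bond C5 to C3 can now be set beside each other. Going from the exo substituted carbon at carbon path to the endo substituted carbon at carbon path lowers the barrier in electronic energy above the separated molecules at ωB97M-V/def2-TZVP//B3LYP-D3(BJ)/def2-SVP in the gas phase by 2.2 kcal/mol, from 4.7 kcal/mol to 2.5 kcal/mol. In the calculation, the endo substituted carbon at carbon path is favoured over the exo substituted carbon at carbon path, of the paths computed. Across all four paths the barriers cover a range of 3.6 kcal/mol between the lowest and the highest value of the barrier in electronic energy above the separated molecules at ωB97M-V/def2-TZVP//B3LYP-D3(BJ)/def2-SVP in the gas phase in the series.

Which of the new bonds has come further where C5 meets O6? At the transition state of the endo substituted carbon at oxygen path, C3-C4 is further along than O6-C5, and C3-C4 is further along than O6-C5 at the transition state of the exo substituted carbon at oxygen path. How evenly do the two new bonds progress on each path? In rising order of the synchronicity at the transition state: the endo substituted carbon at oxygen path, 0.70, and the exo substituted carbon at oxygen path, 0.71, about the same; the endo substituted carbon at carbon path, 0.82, and the exo substituted carbon at carbon path, 0.83, about the same. And where along the way does each saddle point stand? The transition state of the endo substituted carbon at oxygen path is early, and the transition state of the exo substituted carbon at carbon path is early. Of the remaining two, the transition state of the exo substituted carbon at oxygen path is early, and the transition state of the endo substituted carbon at carbon path is central.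

Now the products. The ring with C5 bonded to O6 comes with a reaction energy on the endo substituted carbon at oxygen path of -39.7 kcal/mol in electronic energy between the separate, relaxed molecules of the two sides at ωB97M-V/def2-TZVP//B3LYP-D3(BJ)/def2-SVP in the gas phase. The ring with C5 bonded to C3 comes with a reaction energy on the exo substituted carbon at carbon path of -35.7 kcal/mol in electronic energy between the separate, relaxed molecules of the two sides at ωB97M-V/def2-TZVP//B3LYP-D3(BJ)/def2-SVP in the gas phase. The exo path to the first ring shows a reaction energy on the exo substituted carbon at oxygen path of -38.8 kcal/mol in electronic energy between the separate, relaxed molecules of the two sides at ωB97M-V/def2-TZVP//B3LYP-D3(BJ)/def2-SVP in the gas phase. The endo path to the second ring shows a reaction energy on the endo substituted carbon at carbon path of -36.7 kcal/mol in electronic energy between the separate, relaxed molecules of the two sides at ωB97M-V/def2-TZVP//B3LYP-D3(BJ)/def2-SVP in the gas phase. For each ring, the gap between the endo and exo reaction energies can only come from the conformers computed. Does the reaction energy go along with the barrier here?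

Among the four paths, in every pair that differs in both, the lower barrier in electronic energy above the separated molecules at ωB97M-V/def2-TZVP//B3LYP-D3(BJ)/def2-SVP in the gas phase goes with the higher reaction energy between the separate, relaxed molecules of the two sides; in one further pair the barrier differs though the reaction energy does not.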